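Look at the step as drawn, `C[N-:8][N+:2]#[C:9]C(F)(F)F.c1coc([CH:3]=[O:7])n1>>C[N:8]1[N:2]=[C:9](C(F)(F)F)[O:7][C@@H:3]1c1ncco1`, and begin with the groups on the reacting atoms. The step drawn here, read from left to right, is a 1,3-dipolar cycloaddition of a nitrile imine to a carbonyl group. Partner A is `C[N-:8][N+:2]#[C:9]C(F)(F)F`, which bears N2, N8 and C9, and partner B is `[O:7]=[CH:3]c1ncco1`, which bears C3 and O7. In partner A, N8 carries a methyl group and the formal negative charge, N2 carries the formal positive charge, and C9 carries the trifluoromethyl group. In partner B, C3 is the aldehyde carbon, bearing one hydrogen and an oxazole ring, and O7 is its carbonyl oxygen.

What has to change? C9-O7 forms and N8-C3 forms, so a new ring closes through N8, N2, C9, O7 and C3. O7-C3 drops to a single bond. C9-N2, drawn triple in partner A, is drawn double in the product. That leaves you with some open questions. Does the path pause at an intermediate? How far has each new bond come at the saddle point, and does one run ahead of the other? Which partner gives electrons? What does all this cost?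

Take the saddle point. The optimised structure has a single imaginary frequency of 299i cm-1. Is there an intermediate? The path runs in one stage. How long are the new bonds here? You find 2.07 Å for C9-O7 and 2.20 Å for N8-C3 at the transition state. Compare the other end of the path, with C9-O7 measuring 1.37 Å at the product end of the path and N8-C3 measuring 1.48 Å.

Now for progress along the path: by bond order is meant the Wiberg bond order in the IAO basis, by charge the IAO charge, at B3LYP-D3(BJ)/def2-SVP. C9-O7 has made 25% of its change in bond order at the transition state, and N8-C3 has made 28% of its change in bond order. N8-C3 and C9-O7 are about equally far along at the transition state, and this is an early transition state. And the bonds already present in the partners? The saddle point has a bond order of 2.02 for C9-N2 at the transition state, a bond order of 1.58 for O7-C3 and a bond order of 1.48 for N8-N2.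

Which partner gives electrons? Partner A has given up 0.14 e of charge at the transition state, and partner B has taken up 0.14 e of charge at the transition state.

How high is the barrier? What follows is electronic energy at ωB97M-V/def2-TZVP on geometries from B3LYP-D3(BJ)/def2-SVP in the gas phase wherever nothing else is named, with each barrier counted from the complex of the two partners. The calculation gives a barrier of 10.7 kcal/mol in electronic energy above the complex of the two partners at ωB97M-V/def2-TZVP//B3LYP-D3(BJ)/def2-SVP in the gas phase. What does it cost to bend each partner into shape? In the computed structures, the electronic distortion energy of partner A at B3LYP-D3(BJ)/def2-SVP in the gas phase, 15.9 kcal/mol, is larger than that of partner B, 3.4 kcal/mol. And where does the step end? The path closes with a reaction energy in electronic energy between the minima at the two ends of the path at ωB97M-V/def2-TZVP//B3LYP-D3(BJ)/def2-SVP in the gas phase that comes to -53.0 kcal/mol.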